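The bonds to be made and broken can be read from `COC(C[C@@:3](C)([CH3:2])[S@@:6](C)=[O:8])OC>>COC(C[C:3](C)=[CH2:2])OC.C[S:6][OH:8]`. The step drawn here, read from left to right, is a sulfoxide syn elimination. H2-O8 forms. H2-C2 breaks. C3-S6 breaks. The reactant `COC(CC(C)(C)[S@@](C)=O)OC` is a sulfoxide in which S6 carries O8, a methyl group and C3. C3 has four neighbours: S6, the methyl carbon C2 that holds H2, a second methyl group, and a methylene group that leads on to a carbon with two methoxy groups. H2 passes from C2 to O8, on the oxygen of the sulfoxide group. C2-C3 rises to a double bond. Two molecules result. The alkene `[CH2:2]=[C:3](C)CC(OC)OC` has C2 as its terminal methylene carbon, and C3 carries the remaining methyl group and the methylene group of the dimethyl acetal chain. The other product, `C[S:6][OH:8]`, is methanesulfenic acid: S6 keeps its methyl group and is singly bonded to O8, which now holds the former H2.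

The geometries are those optimised in the gas phase, and a solvent model enters by single-point energies on them; the level is B3LYP-D3(BJ)/def2-SVP throughout, and the kind of energy is electronic; each barrier stands above the reactant at its lowest located minimum. This step's barrier is 24.0 kcal/mol in a conductor-like polarizable continuum model of acetonitrile and 22.9 kcal/mol in the SMD (solvation model based on density) continuum model of acetonitrile: a change of -1.1 kcal/mol. In the class as counted, 96 steps, the shifts centre on a median of -0.8 kcal/mol, with eight of ten inside -1.0 kcal/mol to -0.4 kcal/mol; this step is one of the counted; it lies below that span. Where a further step of this class comes in, the estimate of the barrier in the SMD model of acetonitrile is the value in the conductor-like model of acetonitrile less 0.8 kcal/mol, in most cases within 0.4 kcal/mol (so far does the span reach from its median); that margin is on the change of model alone. For the step at hand, 24.0 kcal/mol less 0.8 kcal/mol gives 23.2 kcal/mol; the barrier computed in the SMD model of acetonitrile is 22.9 kcal/mol, and that leaves 0.3 kcal/mol, inside the margin; the barrier in the conductor-like model of acetonitrile, left as it is, lies 1.1 kcal/mol from the value computed in the SMD model of acetonitrile; the margin goes by the span's longer side, so a step past the end that lies nearer the median may still be inside it.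

How often such an estimate holds was counted on some computed cases of the class; for further cases it may hold less often.

On the same geometries the more reliable ωB97M-V/def2-TZVP puts this step's gas-phase barrier 10.4 kcal/mol higher than B3LYP-D3(BJ)/def2-SVP does.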